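Take this reaction with me, bond by bond: `C/[N+:9]([CH2-:2])=[CH:5]/C#N.CN(C)C(=O)[CH:8]=[CH2:4]>>CN(C)C(=O)[C@@H:8]1[CH2:2][N:9](C)[C@@H:5](C#N)[CH2:4]1`. The bonds that have to be made are C5-C4 and C2-C8. As drawn, from left to right, this step is a 1,3-dipolar cycloaddition of an azomethine ylide to an alkene. And what has to break? As drawn, no bond breaks outright, and C4-C8 and C5-N9 each drop to a single bond.

Now look at the partners, one at a time. The ylide is `C/[N+:9]([CH2-:2])=[CH:5]/C#N`. Read along its three reacting atoms. C2 is a methylene end with a formal negative charge, N9 carries the formal positive charge and a methyl group, and C5 is joined to N9 by a double bond. What sits on C5? One hydrogen and a cyano group, so the ylide bears a substituent on one of its two carbon ends and none on the other.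

The alkene is `CN(C)C(=O)[CH:8]=[CH2:4]`. Its double bond runs between C8 and C4. C4 is a methylene end. C8 carries one hydrogen and the carbonyl carbon of a dimethylamide group, so here too a group sits directly on a reacting atom. The nitrogen of that group carries two methyl groups, and its bonds stay as drawn.

Which end meets which? C5, with its cyano group, bonds to C4, the methylene end of the alkene. C2, the methylene end of the ylide, bonds to C8, with its dimethylamide group. Each new bond therefore joins a carbon bearing a group to a methylene end.

What comes out? You get `CN(C)C(=O)[C@H:8]1[CH2:4][C@H:5](C#N)[N:9](C)[CH2:2]1`, a ring of five atoms, running C8, C2, N9, C5, C4 and back to C8. The methyl group stays on N9, the cyano group on C5 and the dimethylamide group on C8. C4 stands between the two substituted ring carbons, C5 and C8, and each of these keeps one hydrogen and is drawn with a defined configuration. The transition state of this step is endo, with the amide carbonyl group s-cis to the C4-C8 double bond.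

Energies are electronic, at B3LYP-D3(BJ)/def2-SVP in the gas phase, counted from the complex of the two partners; how far a bond has come means the share made of its change in Wiberg bond order between the path's two ends. 3.8 kcal/mol is the barrier, -42.8 kcal/mol the reaction energy. The saddle point in numbers: C5-C4 2.31 Å (bond order 0.32) and C2-C8 2.45 Å (bond order 0.25). At the saddle point the two forming bonds have come 26% of their way on the mean; its class, 258 steps computed alike, has a median of 27%, with eight of ten from 20% to 30%: this step lies inside that span. Halved at the median of their reaction energies, -43.0 kcal/mol, these steps show a median of 26% at the saddle points of the more downhill half and of 27% in the other half: within a point of each other: in this class the two halves do not part; this step is of the less downhill half. Three classes computed alike, in the order of their median reaction energies, each with that median and with the median of how far the bonds have come at its saddle points: this step's class, 258 steps: -43.0 kcal/mol, 27%; a four-electron ring opening of a 2H-oxete, 209 steps: -27.6 kcal/mol, 48%; a 1,3-shift of a silyl group from nitrogen to oxygen, 46 steps: +9.2 kcal/mol, 51%. On a next step of this step's class allow for 7 points to either side of the class's median: eight of ten or more of its steps lie within that. For steps of this kind the more reliable ωB97M-V/def2-TZVP puts the reaction energy about 9 kcal/mol lower than B3LYP-D3(BJ)/def2-SVP does, which would make it about -52 kcal/mol for this step. At ωB97M-V/def2-TZVP the median reaction energy for this step's class would be about -52 kcal/mol in place of -43.0 kcal/mol.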